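`C[C:3](=[O:2])[CH2:4][CH:6]=[O:1]`

At the saddle point the reacting atoms O1, C6, O2, C3 and C4 form a ring of five atoms, and every bond that changes lies between members of this set. The starting structure `C[C:3](=[O:2])[CH2:4][CH:6]=[O:1]` is an open chain: a ketone carbon C3, which bears a methyl group and the oxygen O2, is joined through the methylene carbon C4 to the aldehyde carbon C6, which carries O1. The product `C[C-:3]=[O+:2][C@H:6]1[O:1][CH2:4]1` holds a three-membered ring made of C6, O1 and C4. To reach it, C4-O1 forms and O2-C6 forms, while C3-C4 breaks. The bond C6-O1 drops to a single bond. In the product as drawn, C3 carries a formal negative charge and O2 a formal positive charge, and C3 keeps only its methyl group and O2 as neighbours. The methylene group thus leaves the ketone carbon and ends on the aldehyde oxygen, and the ketone oxygen takes a place on the aldehyde carbon.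

The saddle point and the minima on both sides of it were optimised at B3LYP-D3(BJ)/def2-SVP; each other level enters as a single point on those geometries. How high is the barrier of such a reorganisation? How does the number move when the level changes? As a convention for what comes next, energies are given in electronic energy at B3LYP-D3(BJ)/def2-SVP in the gas phase, unless something else is named, and a barrier is counted from the minimum at the reactant end of the path.

The shifts are taken in turn. According to the calculation, going from B3LYP-D3(BJ)/def2-SVP to M06-2X/def2-TZVP//B3LYP-D3(BJ)/def2-SVP, in electronic energy in the gas phase, raises the barrier, counted from the minimum at the reactant end of the path, by 2.6 kcal/mol. For the remaining level the calculation gives that going from B3LYP-D3(BJ)/def2-SVP to ωB97M-V/def2-TZVP//B3LYP-D3(BJ)/def2-SVP, in electronic energy in the gas phase, moves the barrier, counted from the minimum at the reactant end of the path, by 0.0 kcal/mol, which counts as about the same.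

Now the barriers themselves, in the same order of levels. The calculation gives that, on the geometries optimised at B3LYP-D3(BJ)/def2-SVP, the saddle point's and those of the minima on both sides, the barrier in electronic energy above the minimum at the reactant end of the path in the gas phase comes to 112.9 kcal/mol at B3LYP-D3(BJ)/def2-SVP, 115.5 kcal/mol at M06-2X/def2-TZVP and 112.9 kcal/mol at ωB97M-V/def2-TZVP.

The energy of the product end of the path is a separate question. At the geometry's own level the calculation gives a reaction energy in electronic energy between the minima at the two ends of the path at B3LYP-D3(BJ)/def2-SVP in the gas phase that comes to 86.6 kcal/mol. The next level gives a reaction energy in electronic energy between the minima at the two ends of the path at M06-2X/def2-TZVP//B3LYP-D3(BJ)/def2-SVP in the gas phase that comes to 79.2 kcal/mol. The remaining level gives a reaction energy in electronic energy between the minima at the two ends of the path at ωB97M-V/def2-TZVP//B3LYP-D3(BJ)/def2-SVP in the gas phase that comes to 81.7 kcal/mol.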